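`CC(=O)[C:6]#[N+:1][O-:9].CO[C:7](C)=[CH2:2]`

I start with the ring. Five atoms take part: C6, N1 and O9 from `CC(=O)[C:6]#[N+:1][O-:9]`, C7 and C2 from `CO[C:7](C)=[CH2:2]`. I close it in my head. C6-C7 forms. O9-C2 forms. That is two new bonds. C6-N1 is drawn triple at the start and double in the product. C7-C2 drops to a single bond. C7 keeps its methoxy group and its methyl group, and C6 keeps its acetyl group. The product is `CO[C@@:7]1(C)[C:6](C(C)=O)=[N:1][O:9][CH2:2]1`, a ring of five atoms as drawn.

Now the questions. How high is the saddle point? And which number do I mean when I say the barrier? I fix a convention before I quote anything: energies are given in electronic energy at ωB97M-V/def2-TZVP//B3LYP-D3(BJ)/def2-SVP in the gas phase, unless something else is named, and a barrier is counted from the separated molecules.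

In that convention the calculation gives a barrier of 18.6 kcal/mol in electronic energy above the separated molecules at ωB97M-V/def2-TZVP//B3LYP-D3(BJ)/def2-SVP in the gas phase. That is my base. I go on from there, one kind of energy at a time.

Zero-point energy comes next, and I get a barrier of 19.3 kcal/mol in electronic energy with zero-point energy above the separated molecules at ωB97M-V/def2-TZVP//B3LYP-D3(BJ)/def2-SVP in the gas phase.

I move one kind further, and for this step I find a barrier of 18.8 kcal/mol in enthalpy above the separated molecules at ωB97M-V/def2-TZVP//B3LYP-D3(BJ)/def2-SVP in the gas phase. As for the size of that move, going from electronic energy to enthalpy at B3LYP-D3(BJ)/def2-SVP in the gas phase moves the barrier, counted from the separated molecules, by 0.2 kcal/mol, which counts as about the same. The enthalpy of activation is the difference in enthalpy between the saddle point and the starting molecules.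

Free energy is the next kind. Here going from electronic energy to free energy (harmonic, 1 atm) at B3LYP-D3(BJ)/def2-SVP in the gas phase raises the barrier, counted from the separated molecules, by 13.9 kcal/mol. The computed value is then a barrier of 32.4 kcal/mol in free energy (harmonic, 1 atm) above the separated molecules at ωB97M-V/def2-TZVP//B3LYP-D3(BJ)/def2-SVP in the gas phase. What does the standard state do? With the other standard state I find a barrier of 30.5 kcal/mol in free energy (harmonic, 1 M) above the separated molecules at ωB97M-V/def2-TZVP//B3LYP-D3(BJ)/def2-SVP in the gas phase.

I leave the kinds for a moment and keep the geometries. What do other levels say about the same saddle point? Side by side, on the geometries optimised at B3LYP-D3(BJ)/def2-SVP, the saddle point's and those of the minima on both sides, the barrier in electronic energy above the separated molecules in the gas phase comes to 12.7 kcal/mol at B3LYP-D3(BJ)/def2-SVP, 10.5 kcal/mol at B3LYP-D3(BJ)/6-31G(d), 16.2 kcal/mol at PBE0-D3(BJ)/def2-TZVP, 20.9 kcal/mol at ωB97X-D/def2-TZVP and 18.6 kcal/mol at ωB97M-V/def2-TZVP. I take the shifts against the geometry's own level one at a time. Set against B3LYP-D3(BJ)/def2-SVP, B3LYP-D3(BJ)/6-31G(d)//B3LYP-D3(BJ)/def2-SVP lowers the barrier, counted from the separated molecules, by 2.2 kcal/mol, both in electronic energy in the gas phase. Set against B3LYP-D3(BJ)/def2-SVP, PBE0-D3(BJ)/def2-TZVP//B3LYP-D3(BJ)/def2-SVP raises the barrier, counted from the separated molecules, by 3.4 kcal/mol, both in electronic energy in the gas phase. Set against B3LYP-D3(BJ)/def2-SVP, ωB97X-D/def2-TZVP//B3LYP-D3(BJ)/def2-SVP raises the barrier, counted from the separated molecules, by 8.1 kcal/mol, both in electronic energy in the gas phase.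

One item is still open: the treatment of the low modes in the free energy. With that treatment the same saddle point has a barrier of 32.9 kcal/mol in free energy (low modes after Grimme, 1 atm) above the separated molecules at ωB97M-V/def2-TZVP//B3LYP-D3(BJ)/def2-SVP in the gas phase.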